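A: The lactone `COC(OC)[C@@:6]1(C)[CH2:2][C:1](=O)[O:4]1` has a four-membered ring of C1, C2, C6 and O4. C1 carries the carbonyl oxygen, C2 is a methylene, and C6 bears a methyl group and a dimethoxymethyl group.

B: Which bonds can go?

A: Two pairs. In the loss of a ketene, `COC(OC)[C@@:6]1(C)[CH2:2][C:1](=O)[O:4]1>>COC(OC)[C:6](C)=[O:4].O=[C:1]=[CH2:2]`, C2-C6 and O4-C1 break, leaving a ketone at C6 and ketene from C1 and C2. In the loss of carbon dioxide, `COC(OC)[C@@:6]1(C)[CH2:2][C:1](=O)[O:4]1>>COC(OC)[C:6](C)=[CH2:2].O=[C:1]=[O:4]`, C2-C1 and C6-O4 break, leaving an alkene across C2 and C6 and carbon dioxide from C1 and O4.

B: And from the structures alone, what would one look for?

A: The forecaster reasoned that the substituents on C6 would support positive charge there while O4 pulled away. It thought that the stability of carbon dioxide would already be felt at the transition state. For the ketene path it expected C2 to become carbanion-like with only weak support from the acyl carbon. The forecaster argued that ketene would be a less comfortable fragment than carbon dioxide. It judged that the ketone side would lie well above the alkene side. The transition state should inherit part of that difference. The forecaster judged that the carbon dioxide path would have the lower barrier, and it guessed a size for the gap. Barriers are counted from the reactant at its lowest located minimum; unless something else is named they are given in electronic energy, in the gas phase, at ωB97M-V/def2-TZVP//B3LYP-D3(BJ)/def2-SVP. The blind forecast that the loss of carbon dioxide path would have the lower barrier holds: the barrier in electronic energy above the reactant at its lowest located minimum at ωB97M-V/def2-TZVP//B3LYP-D3(BJ)/def2-SVP in the gas phase on the loss of a ketene path, 57.7 kcal/mol, is higher than that on the loss of carbon dioxide path, 43.1 kcal/mol. As to the size of the gap, the blind forecast of 12.0 kcal/mol for the gap by which the loss of carbon dioxide path would lie below the other, both barriers taken in electronic energy above the reactant at its lowest located minimum at ωB97M-V/def2-TZVP//B3LYP-D3(BJ)/def2-SVP in the gas phase, came out 2.6 kcal/mol too small.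

B: So what gap do the barriers leave?

A: The barrier in electronic energy above the reactant at its lowest located minimum at ωB97M-V/def2-TZVP//B3LYP-D3(BJ)/def2-SVP in the gas phase of the loss of a ketene path lies 14.6 kcal/mol above that of the loss of carbon dioxide path. In the calculation, the loss of carbon dioxide path is favoured over the loss of a ketene path, of the paths computed.

B: And the two sides of each reaction?

A: The reaction energy in electronic energy between the separate, relaxed molecules of the two sides at ωB97M-V/def2-TZVP//B3LYP-D3(BJ)/def2-SVP in the gas phase on the loss of a ketene path, 32.9 kcal/mol, is higher than that on the loss of carbon dioxide path, -4.0 kcal/mol.

B: What do the two transition states share?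

A: By bond order is meant the Wiberg bond order in the IAO basis, by charge the IAO charge, at B3LYP-D3(BJ)/def2-SVP. Computed for both, the transition state is central in both paths. On the breaking bonds, the mean share of their change in bond order that the two breaking bonds have made at the transition state of the loss of carbon dioxide path, 59%, and that at the transition state of the loss of a ketene path, 59%, are about the same.

B: Where do they part?

A: Next comes the evenness of the bond changes: the synchronicity at the transition state of the loss of a ketene path, 0.82, is larger than that at the transition state of the loss of carbon dioxide path, 0.64. At the transition state of the loss of carbon dioxide path, C6-O4 is further along than C2-C1.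

B: How does the charge sit on the ring atoms?

A: On the ring oxygen, the charge on O4 at the transition state of the loss of a ketene path, -0.37 e, is more positive than that at the transition state of the loss of carbon dioxide path, -0.54 e. At the carbonyl carbon, the charge on C1 at the transition state of the loss of a ketene path, 0.45 e, is more negative than that at the transition state of the loss of carbon dioxide path, 0.57 e. On the methylene, the charge on C2 at the transition state of the loss of carbon dioxide path, -0.38 e, is more positive than that at the transition state of the loss of a ketene path, -0.47 e. At the substituted carbon, the charge on C6 at the transition state of the loss of carbon dioxide path, 0.25 e, is more negative than that at the transition state of the loss of a ketene path, 0.36 e.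

B: Does the charge on C6 at the transition state go along with the barrier here?

A: In this pair the lower barrier in electronic energy above the reactant at its lowest located minimum at ωB97M-V/def2-TZVP//B3LYP-D3(BJ)/def2-SVP in the gas phase goes with the less positive charge on C6 at the transition state.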